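Step to keep in mind, as drawn: `CC(=O)[N-:8][N+:1](C)=[CH2:7].CCOC[C:4]#[CH:9]>>CCOC[C:4]1=[CH:9][CH2:7][N:1](C)[N:8]1C(C)=O`.

The forecaster looked at these structures and thought first that the acetyl group on N8 should weaken that nitrogen as a nucleophile. As drawn, from left to right, this step is a 1,3-dipolar cycloaddition of an azomethine imine to an alkyne. Partner A is `[CH2:7]=[N+:1](C)[N-:8]C(C)=O`, which bears N1, C7 and N8, and partner B is `[CH:9]#[C:4]COCC`, which bears C4 and C9. Reading the drawing: N1 carries a methyl group and a double bond to the methylene C7, and N8 carries the acetyl group. In partner B, C9 is the terminal alkyne carbon and C4 bears the ethoxymethyl group. Two bonds form, C7-C9 and N8-C4, and the product is `CCOCC1=CCN(C)N1C(C)=O`. That product has a five-membered ring with two adjacent nitrogens and one carbon-carbon double bond.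

Back to the forecast. The forecaster reasoned that partner A should react mainly through its carbon end. It reasoned that the contact between C7 and the terminal C9 would be the tighter one at the transition state. It expected N8-C4 to stay looser because N8 should be the weak nucleophile and C4 should be the more substituted carbon.

For the barrier, the forecaster argued that acylation should lower the highest occupied orbital of partner A and that partner B would be only weakly activated. It expected a price for bending the linear alkyne as well, so the barrier should stand above that of a typical activated alkene. The forecaster judged the step strongly exothermic because two pi bonds should give way to two sigma bonds. It concluded that the transition state should be early, with both forming bonds still long.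

With the forecast parked, on to the calculation. The saddle point comes with a single imaginary frequency of 338i cm-1, and the path runs in one stage.

Start with the gap between C7 and C9. The optimised structure has a C7-C9 distance of 2.16 Å at the transition state. The forecast of 2.20 Å for C7-C9 was 0.04 Å too long, which counts as a hit. Now the gap between N8 and C4, where the structure shows an N8-C4 distance of 2.42 Å. The forecast of 2.50 Å for N8-C4 was 0.08 Å too long, which counts as a hit. For scale, the finished ring comes with a C7-C9 distance of 1.51 Å at the product end of the path and an N8-C4 distance of 1.42 Å.

Next, bond orders and how far each bond has moved. The bond orders are of Wiberg's kind, in the IAO basis and the charges are IAO charges, at B3LYP-D3(BJ)/def2-SVP. The two forming bonds stand at C7-C9 with a bond order of 0.33 at the transition state and N8-C4 with a bond order of 0.21. The old multiple bonds of the two partners sit at C7-N1 with a bond order of 1.43 and C9-C4 with a bond order of 2.53. C7-C9 has made 33% of its change in bond order, and N8-C4 has made 20% of its change in bond order. On average the two forming bonds stand at 26% of their change in bond order, with a synchronicity of 0.75 at the transition state. The blind forecast that the transition state would be early holds: the saddle point is early.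

On the timing along the path, along the path C7-C9 changes before N8-C4. In the motion at the saddle point itself, of the stretching of the two forming bonds in the imaginary mode, C7-C9 makes up 83%. Across the two partners the calculation places a net charge of 0.01 e on partner A at the transition state and a net charge of -0.01 e on partner B at the transition state.

Energies now, and the convention goes down once: here the level is ωB97X-D/def2-TZVP//B3LYP-D3(BJ)/def2-SVP in the gas phase, energies are told in electronic energy and a barrier is measured from the separated molecules, save where something else is named. The overall step has a -64.9 kcal/mol reaction energy between the separate, relaxed molecules of the two sides, in electronic energy at ωB97X-D/def2-TZVP//B3LYP-D3(BJ)/def2-SVP in the gas phase. For the frontier orbitals, the gap from the HOMO of partner B to the LUMO of partner A at B3LYP-D3(BJ)/def2-SVP, 5.6 eV, is smaller than the gap from the HOMO of partner A to the LUMO of partner B at B3LYP-D3(BJ)/def2-SVP, 6.6 eV. Pulling the partners into their saddle-point shapes has a price, and the electronic distortion energy of partner A at B3LYP-D3(BJ)/def2-SVP in the gas phase, 12.7 kcal/mol, is larger than that of partner B, 8.4 kcal/mol. Set against that price is an electronic interaction energy of -14.7 kcal/mol between the two distorted partners at the transition state at B3LYP-D3(BJ)/def2-SVP in the gas phase.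

And the height itself? With the saddle point and the minima on both sides kept as optimised at B3LYP-D3(BJ)/def2-SVP, the barrier in electronic energy above the separated molecules in the gas phase comes to 6.5 kcal/mol at B3LYP-D3(BJ)/def2-SVP, 5.6 kcal/mol at PBE0-D3(BJ)/def2-SVP, 8.3 kcal/mol at PBE0-D3(BJ)/def2-TZVP, 11.8 kcal/mol at ωB97M-V/def2-TZVP and 12.4 kcal/mol at ωB97X-D/def2-TZVP. The blind forecast of 20.0 kcal/mol for the barrier in electronic energy above the separated molecules at ωB97X-D/def2-TZVP//B3LYP-D3(BJ)/def2-SVP in the gas phase was 7.6 kcal/mol too high.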